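Question: for the fragmentation `[H]/N=[CH:3]\[CH2:5][CH:9](C)[O:8]C>>C[CH:9]=[CH2:5].[H]/N=[CH:3]\[O:8]C`, how high is the barrier at each of the levels applied to the same set of optimised structures, and by how much does each of these levels differ from the level of the geometry?

The reacting atoms are C3, C5, C9 and O8, and at the saddle point they form a ring of four atoms. In the reactant `[H]/N=[CH:3]\[CH2:5][CH:9](C)[O:8]C` the imine carbon C3 is bonded to the methylene carbon C5. C5 is bonded to C9, and C9 bears a methyl group and the methoxy oxygen O8. C3 and O8 are not bonded in the reactant. The products are propene, `C[CH:9]=[CH2:5]`, and the fragment `[H]/N=[CH:3]\[O:8]C`, in which O8 sits on C3. Reading reactant against products tells which bonds must change. C3-O8 forms. C5-C3 breaks. C9-O8 breaks. C9-C5 rises to a double bond. In effect the methoxy group and the imine carbon leave the two neighbouring carbons and join each other, and what remains of the chain is the alkene. All of this happens in the same step, through one saddle point.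

The saddle point and the minima on both sides of it were optimised once. Every other level is a single point on those structures. A convention is needed ahead of any energy: the level is B3LYP-D3(BJ)/def2-SVP in the gas phase and the energies are given in electronic energy, unless something else is named; a barrier is counted from the minimum at the reactant end of the path.

What does it cost to reach this saddle point, and what does each of the other levels make of the same climb? According to the calculation, the barrier in electronic energy above the minimum at the reactant end of the path in the gas phase, always with the saddle point and the minima on both sides as optimised at B3LYP-D3(BJ)/def2-SVP, comes to 71.9 kcal/mol at B3LYP-D3(BJ)/def2-SVP, 71.8 kcal/mol at B3LYP/def2-SVP, 77.9 kcal/mol at M06-2X/def2-TZVP and 76.3 kcal/mol at ωB97M-V/def2-TZVP.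

How do the two ends of the path compare in energy? At the geometry's own level the step has a reaction energy in electronic energy between the minima at the two ends of the path at B3LYP-D3(BJ)/def2-SVP in the gas phase that comes to 11.9 kcal/mol. Leaving out the dispersion term yields a reaction energy in electronic energy between the minima at the two ends of the path at B3LYP/def2-SVP//B3LYP-D3(BJ)/def2-SVP in the gas phase that comes to 10.9 kcal/mol. The next single point finds a reaction energy in electronic energy between the minima at the two ends of the path at M06-2X/def2-TZVP//B3LYP-D3(BJ)/def2-SVP in the gas phase that comes to 11.8 kcal/mol. The remaining one has a reaction energy in electronic energy between the minima at the two ends of the path at ωB97M-V/def2-TZVP//B3LYP-D3(BJ)/def2-SVP in the gas phase that comes to 12.3 kcal/mol.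

Which way, and by how much, does each of the other levels differ from the geometry's own level for the barrier? Taking them in the same order, in electronic energy in the gas phase, the change from B3LYP-D3(BJ)/def2-SVP to B3LYP/def2-SVP//B3LYP-D3(BJ)/def2-SVP moves the barrier, counted from the minimum at the reactant end of the path, by 0.1 kcal/mol, which counts as about the same. For the second of the three, in electronic energy in the gas phase, the change from B3LYP-D3(BJ)/def2-SVP to M06-2X/def2-TZVP//B3LYP-D3(BJ)/def2-SVP raises the barrier, counted from the minimum at the reactant end of the path, by 6.0 kcal/mol. For the third, in electronic energy in the gas phase, the change from B3LYP-D3(BJ)/def2-SVP to ωB97M-V/def2-TZVP//B3LYP-D3(BJ)/def2-SVP raises the barrier, counted from the minimum at the reactant end of the path, by 4.4 kcal/mol.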